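In `CCC[C:8]([N-:1][N+:3]#[C:5]C)=[O:6]>>CCC[c:8]1[n:1][n:3][c:5](C)[o:6]1`, C5-O6 has to be made; what has to be broken, and what does the step look like atom by atom?

As drawn, from left to right, this step is a ring closure of an N-acyl nitrile imine to a 1,3,4-oxadiazole.

C5-O6 is the one new bond, and no drawn bond is lost entirely. The reactant is an open chain with two formal charges, negative on N1 and positive on N3. In it, C5-N3 is drawn as a triple bond, C8-O6 as a double bond and N1-C8 as a single bond. The product is a neutral five-membered ring of C8, N1, N3, C5 and O6. C8-O6 drops to a single bond, and N1-C8 rises to a double bond. C5-N3 stands as a double bond in the ring. O6, the carbonyl oxygen of the chain, is the ring oxygen on the right, joined to both C5 and C8. C5 carries a methyl group, and C8 carries a propyl group.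

The class is one in which one molecule becomes another; energies, geometries and harmonic frequencies alike come from B3LYP-D3(BJ)/def2-SVP, gas phase; a reaction energy here is the product side's energy less the reactant side's, taken between the reactant and the product, each at its lowest located minimum. This step's reaction energy: -32.3 kcal/mol in electronic energy, -30.3 kcal/mol with zero-point energy; the correction is +2.0 kcal/mol. Zero-point energy is what vibrations hold even at absolute zero; the number of molecules stays the same, so no free motion is traded for vibration: the correction comes from vibrations that have grown stiffer or softer. Over 14,077 computed steps of every class in which one molecule becomes another (up to 26 non-hydrogen atoms), the corrections have their median at 0.0 kcal/mol; -0.9 kcal/mol to +1.8 kcal/mol holds four in five; for any such step of a class not counted here the electronic reaction energy stands as the estimate; margin 1.8 kcal/mol. For the 134 steps counted in this class alone the correction has a median of +1.6 kcal/mol and spans +1.5 kcal/mol to +1.9 kcal/mol in four cases of five; this step's own correction lies over that range. With the class known, add 1.6 kcal/mol to a further step's electronic reaction energy to get the one with zero-point energy, with a margin of 0.3 kcal/mol, as far as that range reaches from the median; what the margin covers is the correction's spread, not the error of a reaction energy. Worked on this step, the rule by the count of molecules keeps -32.3 kcal/mol; computed: -30.3 kcal/mol; 2.0 kcal/mol apart, outside the count's margin of 1.8 kcal/mol. The class's rule, worked likewise: -32.3 kcal/mol plus 1.6 kcal/mol gives -30.7 kcal/mol, 0.4 kcal/mol from the computed -30.3 kcal/mol, outside the class's margin of 0.3 kcal/mol; here the class's rule comes nearer. With the geometries unchanged, a better level, ωB97M-V/def2-TZVP, gives this step an electronic reaction energy of -41.1 kcal/mol.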